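Start with the ring in `CC(C)C[C:9]1=[CH:1][CH:4]=[CH:5][S:2][C:6]1(C)C`. Two methyl groups sit on C6, the saturated ring carbon, and C6 is bonded to the sulfur S2. Right next to C6, the ring carbon C9 carries an isobutyl group. The remaining ring carbons, C1, C4 and C5, each carry one hydrogen. The ring has six atoms, and it holds two double bonds, C9-C1 and C4-C5.

Written out, the step is `CC(C)C[C:9]1=[CH:1][CH:4]=[CH:5][S:2][C:6]1(C)C>>CC(C)C[C:9](/[CH:1]=[CH:4]\[CH:5]=[S:2])=[C:6](C)C`.

The step drawn here, read from left to right, is a six-electron ring opening of a 2H-thiopyran, in which the bond from sulfur to the saturated ring carbon breaks, to an open-chain thiocarbonyl compound with a cis middle double bond.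

Read across the arrow, S2-C6 breaks. C6-C9, C1-C4 and S2-C5 each rise to a double bond, while C9-C1 and C4-C5 each drop to a single bond. The six-membered ring is gone, and the two methyl groups end up on one end of a carbon-carbon double bond.

The saddle point and the minima on both sides were optimised at B3LYP-D3(BJ)/def2-SVP, and every other level here is a single point on those structures. As someone who has to plan around this ring, I have plain questions. How high is the barrier? How far does that number differ from level to level? What reaction energy goes with it?

The level is B3LYP-D3(BJ)/def2-SVP in the gas phase and the energies are given in electronic energy, unless something else is named; a barrier is counted from the reactant at its lowest located minimum. For the optimised structures themselves, the calculation arrives at a barrier of 22.8 kcal/mol at B3LYP-D3(BJ)/def2-SVP in the gas phase, in electronic energy, above the reactant at its lowest located minimum. The first single point comes out with a barrier of 22.5 kcal/mol at B3LYP-D3(BJ)/6-31G(d)//B3LYP-D3(BJ)/def2-SVP in the gas phase, in electronic energy, above the reactant at its lowest located minimum. The second single point comes out with a barrier of 29.2 kcal/mol at ωB97X-D/6-311+G(d,p)//B3LYP-D3(BJ)/def2-SVP in the gas phase, in electronic energy, above the reactant at its lowest located minimum.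

Now the two ends of the step, the ring and the open chain. The optimised minima give a 16.6 kcal/mol reaction energy at B3LYP-D3(BJ)/def2-SVP in the gas phase, in electronic energy, between the reactant and the product, each at its lowest located minimum. Taking the single points in the same order, the next entry is a 14.2 kcal/mol reaction energy at B3LYP-D3(BJ)/6-31G(d)//B3LYP-D3(BJ)/def2-SVP in the gas phase, in electronic energy, between the reactant and the product, each at its lowest located minimum. Then comes a 17.4 kcal/mol reaction energy at ωB97X-D/6-311+G(d,p)//B3LYP-D3(BJ)/def2-SVP in the gas phase, in electronic energy, between the reactant and the product, each at its lowest located minimum.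

Back to the barrier, with each single point set beside the level of the geometry. In electronic energy in the gas phase, the change from B3LYP-D3(BJ)/def2-SVP to B3LYP-D3(BJ)/6-31G(d)//B3LYP-D3(BJ)/def2-SVP moves the barrier, counted from the reactant at its lowest located minimum, by 0.3 kcal/mol, which counts as about the same. For the remaining single point, in electronic energy in the gas phase, the change from B3LYP-D3(BJ)/def2-SVP to ωB97X-D/6-311+G(d,p)//B3LYP-D3(BJ)/def2-SVP raises the barrier, counted from the reactant at its lowest located minimum, by 6.4 kcal/mol.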